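The two carbons at the ends of the reacting chain in `O=[N+]([O-])c1ccc([N+:2](=[CH2:8])[CH-:7]/[CH:6]=[CH:10]\[CH3:4])cc1>>O=[N+]([O-])c1ccc([N:2]([CH3:8])/[CH:7]=[CH:6]\[CH:10]=[CH2:4])cc1` carry different groups: C4 is a methyl carbon holding H4, and C8 is a methylene carbon doubly bonded to N2, which also bears a para-nitrophenyl group. The step drawn here, read from left to right, is a [1,6] shift of hydrogen from a methyl group, cis to the dipole on the far carbon of the vinyl group, to the methylene end of a vinyl azomethine ylide, giving an N-methyl-1-aminodiene. Four atoms, C10, C6, C7 and N2, lie between the carbon that gives up H4 and the carbon that takes it. The reactant `[CH2:8]=[N+:2]([CH-:7]/[CH:6]=[CH:10]\[CH3:4])c1ccc([N+](=O)[O-])cc1` is neutral overall and is drawn with a formal positive charge on N2 and a formal negative charge on C7, beside the formal charges of the nitro group. The double bond of its vinyl group joins C6 to C10, and C7 and C4 stand cis across it. The product `[CH2:4]=[CH:10]/[CH:6]=[CH:7]\[N:2]([CH3:8])c1ccc([N+](=O)[O-])cc1` is a tertiary amine, and neither N2 nor C7 carries a formal charge in it. One bond forms and one breaks as drawn: H4-C8 is new on the product side and H4-C4 is gone. C8 becomes a methyl carbon, and C4 becomes a terminal methylene carbon. N2-C8 drops to a single bond, and C10-C6 drops to a single bond. C4-C10 rises to a double bond, and C6-C7 rises to a double bond. These two double bonds are joined through C10-C6 and make up the diene, with N2 on its C7 end and with N2 and C10 cis across C6-C7. Each reaction energy is the difference between the reactant and the product, each at its lowest located minimum: what the product side has, less what the reactant side has; throughout this class one molecule becomes another; the level is B3LYP-D3(BJ)/def2-SVP in the gas phase, for geometries and harmonic frequencies too. This step has an electronic reaction energy of -30.3 kcal/mol; with zero-point energy it stands at -28.7 kcal/mol: a correction of +1.6 kcal/mol. With the count of molecules unchanged no vibration is won from free motion or lost to it; each vibration holds zero-point energy even at absolute zero, and the correction comes from how stiff the vibrations are on either side. For the 17,607 computed steps of whatever class in which one molecule becomes another, the largest with 26 non-hydrogen atoms, the corrections have 0.0 kcal/mol as their median, and four in five of them lie from -0.9 kcal/mol to +1.9 kcal/mol; a step of an unknown class can go by the rule by the count of molecules: its electronic reaction energy alone, with a margin of 1.9 kcal/mol. Among 127 counted steps of this class the median correction is +1.0 kcal/mol; +0.6 kcal/mol to +1.6 kcal/mol holds four in five; this step lies at the upper end of that range. Knowing the class sharpens the estimate: add 1.0 kcal/mol to the electronic reaction energy of a further step to reach the one with zero-point energy, margin 0.6 kcal/mol, that range's farthest reach from its median, which covers at least four in five of the counted steps; the margins told here describe the correction's spread, not the reaction energy's accuracy; this class's margin exceeds half of its median correction (0.6 kcal/mol against 1.0 kcal/mol): four in five counted steps are corrected the same way, by anything from +0.6 kcal/mol to +1.6 kcal/mol, so the class's rule gives the sign rather than the amount. Here the rule by the count of molecules leaves -30.3 kcal/mol as it stands, and the calculation gives -28.7 kcal/mol: a gap of 1.6 kcal/mol, inside that rule's margin of 1.9 kcal/mol. The class's rule on this step: -30.3 kcal/mol plus 1.0 kcal/mol gives -29.3 kcal/mol, which lies 0.6 kcal/mol from the computed -28.7 kcal/mol, inside the class's margin of 0.6 kcal/mol; the nearer estimate is the class's.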